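The forecaster had the drawn structures, the list of bonds that change, and the method to be used. It had no energy, no distance and no optimised geometry. What it saw on the reactant side was `C[c:5]1[cH:6][c:1](O)[c:7](N)[nH:4]1`, a five-membered ring with one nitrogen, N4. C5 carries a methyl group, C7 an amino group and C1 a hydroxyl group. On the product side stands `C[C@:5]12[CH:6]=[C:1](O)[C@@:7]1(N)[NH:4]2`. One new bond, C7-C5, forms across the ring between the two carbons that flank N4. As drawn, that leaves a three-membered ring of C5, C7 and N4 joined to a four-membered ring of C5, C6, C1 and C7. Nothing leaves the molecule and no bond breaks.

The forecaster reasoned that the step trades the stabilisation of the delocalised ring for two small rings. It expected a steep climb in energy on the way to the product. The forecaster thought that the methyl and amino groups on the reacting carbons would be of no help to the closure. It also argued that orbital considerations should disfavour a thermal closure of this kind. From this the forecaster concluded that the top of the path should come only once the ring is strongly distorted, and that C5 and C7 should by then have been pushed close to their final separation. It therefore expected a late transition state with the forming bond nearer to its product length than to its starting distance. For the barrier the forecaster reasoned that it should equal the energy cost of the reaction with a small surcharge on top.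

Now to the computed path, and the geometry comes before the energies. The path runs in one stage. The saddle point shows a C7-C5 distance of 2.02 Å at the transition state, against a C7-C5 distance of 1.49 Å at the product end of the path. On that distance, the blind forecast of 1.95 Å for C7-C5 at the transition state came out 0.07 Å too short, which counts as a hit.

How much of a bond is there at that separation? A word on the bookkeeping: charges are IAO charges and bond orders are Wiberg bond orders in the IAO basis, at B3LYP-D3(BJ)/def2-SVP. The optimised saddle point has a C7-C5 bond order of 0.38 at the transition state, and C7-C5 has made 33% of its change in bond order. Around the ring it has a C1-C6 bond order of 1.76, a C7-C1 bond order of 0.94 and a C5-C6 bond order of 1.02. The bond to nitrogen comes out with an N4-C5 bond order of 0.84. The two reacting carbons also differ in charge. C7 carries 0.08 e on C7 at the reactant end of the path and 0.29 e on C7 at the transition state. For C5 the calculation gives 0.07 e on C5 at the reactant end of the path and -0.15 e on C5 at the transition state. As to where the saddle point lies along the path, the blind forecast that the transition state would be late does not hold: this is an early transition state.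

That leaves the energies. For these, the level is ωB97M-V/def2-TZVP//B3LYP-D3(BJ)/def2-SVP in the gas phase and the energies are given in electronic energy, unless something else is named; a barrier is counted from the minimum at the reactant end of the path. The product end of the path corresponds to a reaction energy of 67.3 kcal/mol in electronic energy between the minima at the two ends of the path at ωB97M-V/def2-TZVP//B3LYP-D3(BJ)/def2-SVP in the gas phase. The climb to the saddle point is a barrier in electronic energy above the minimum at the reactant end of the path at ωB97M-V/def2-TZVP//B3LYP-D3(BJ)/def2-SVP in the gas phase that comes to 95.9 kcal/mol. The blind forecast of 80.0 kcal/mol for the barrier in electronic energy above the minimum at the reactant end of the path at ωB97M-V/def2-TZVP//B3LYP-D3(BJ)/def2-SVP in the gas phase came out 15.9 kcal/mol too low.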